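`CC(=O)c1ccc([C:7]2=[CH:9][C:6](=O)[C@H:1]2C)cc1>>CC(=O)c1ccc(/[C:7]([CH:9]=[C:6]=O)=[CH:1]/C)cc1`

`C[C@@H:1]1[C:6](=O)[CH:9]=[C:7]1c1c(F)c(F)c(F)c(F)c1F>>C/[CH:1]=[C:7](/c1c(F)c(F)c(F)c(F)c1F)[CH:9]=[C:6]=O`

The two reactions drawn here belong to one class: read from left to right, each is an electrocyclic ring opening of a cyclobutenone to a vinylketene.

One group separates the two structures: the 4-acetylphenyl member bears a 4-acetylphenyl group on C7, and the pentafluorophenyl member bears a pentafluorophenyl group on that same atom. Each reactant is a cyclobutenone, a four-membered carbon ring that holds a ketone and one carbon-carbon double bond. Around the ring the atoms run C1, C6, C9, C7 and back to C1. C6 is the carbonyl carbon, C9 bears one hydrogen and is double-bonded to C7, and C1 is a saturated carbon with a methyl group and a hydrogen. In both members the ring bond C6-C1 breaks, and the ring opens. C9-C7 drops to a single bond. C7-C1 rises to a double bond. C6-C9 rises to a double bond, and C6 keeps its oxygen. The varied group stands on C7, which is no end of the breaking bond but is directly bonded to C1, one of its two ends. In the 4-acetylphenyl member, the acetyl group sits on the benzene ring at the position opposite the attachment to C7. In the pentafluorophenyl member, fluorine occupies all five remaining ring positions. Each product is an open-chain vinylketene: C6 is the ketene carbon, double-bonded to oxygen and to C9; C9 links it to C7, and C7 is double-bonded to C1, which retains the methyl group.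

The numbers compared are electronic energies in the gas phase; the zero of both barriers is the reactant at its lowest located minimum; no structure is optimised anew for either level: the geometries are those of B3LYP-D3(BJ)/def2-SVP; which barrier is the lower is said only for gaps over 1.0 kcal/mol.

At B3LYP/def2-SVP the barrier is 29.0 kcal/mol for the 4-acetylphenyl member and 31.3 kcal/mol for the pentafluorophenyl member, a gap of 2.3 kcal/mol with the 4-acetylphenyl member as the lower.

The 4-acetylphenyl member comes to a barrier of 28.5 kcal/mol at B3LYP-D3(BJ)/def2-SVP, the pentafluorophenyl member to one of 30.7 kcal/mol; the gap is 2.2 kcal/mol, and the lower barrier is the 4-acetylphenyl member's.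

From B3LYP/def2-SVP to B3LYP-D3(BJ)/def2-SVP the 4-acetylphenyl member's barrier moves by -0.5 kcal/mol and the pentafluorophenyl member's by -0.6 kcal/mol; with its sign, as the pentafluorophenyl member's barrier less the 4-acetylphenyl member's, the gap reads +2.3 kcal/mol and then +2.2 kcal/mol: a move of 0.1 kcal/mol.

With 350 pairs of 307 reactions of this class counted, a gap moves by 0.3 kcal/mol in the median where a barrier moves by 0.6 kcal/mol (sizes alone), and by 0.7 kcal/mol or less in eight pairs of ten; among the 221 pairs with a called gap at B3LYP/def2-SVP the order is the same at B3LYP-D3(BJ)/def2-SVP for 211, the other way round for none and too close to call for 10; this pair is among those counted.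

If a further pair of this class is in question, the gap at B3LYP/def2-SVP carries over to B3LYP-D3(BJ)/def2-SVP as it is, within 0.7 kcal/mol in eight cases of ten; the barriers themselves move at least twice as far: 0.6 kcal/mol in the median against 0.3 kcal/mol; these numbers are on the change of level alone, not on how true either level is.

Here the gap moves by 0.1 kcal/mol, which is within the allowance of 0.7 kcal/mol; the 4-acetylphenyl member has the lower barrier at B3LYP/def2-SVP and at B3LYP-D3(BJ)/def2-SVP alike: the order holds.

How often such an estimate holds was counted on some computed cases of the class; for further cases it may hold less often.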